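Let us read the groups on the reacting atoms straight off the drawing: `CN(C)[c:9]1nc[cH:1][n:4][n:8]1.c1coc(C[C:7]#[CH:5])n1>>CN(C)[c:9]1nc[cH:1][cH:5][c:7]1Cc1ncco1.[N:4]#[N:8]`. Partner A is `CN(C)[c:9]1nc[cH:1][n:4][n:8]1`, which bears C1, N4, N8 and C9, and partner B is `[CH:5]#[C:7]Cc1ncco1`, which bears C5 and C7. In partner A, C9 carries the dimethylamino group and is bonded to N8, while C1 carries a hydrogen and is bonded to N4. N8 and N4 are bonded to each other in the six-membered ring. In partner B, C5 is the alkyne end with its hydrogen, and C7 carries a methylene group attached to a five-membered ring with one oxygen and one nitrogen.

The step drawn here, read from left to right, is a Diels-Alder reaction of a triazine or pyridazine with an alkyne in which dinitrogen leaves in the same kinetic step. From the saddle point the path followed at this level leads down to the aromatic ring and dinitrogen and passes the bicyclic adduct's geometry without stopping at a minimum.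

Reading the two sides, two bonds form, C9-C7 and C1-C5, and two break, C9-N8 and N4-C1. N8 and N4 depart as dinitrogen, and the new six-membered ring keeps the dimethylamino group on C9, with the methylene group on the neighbouring C7.

That leaves us with open questions. How long are these four bonds at the saddle point? Does one of the new bonds take the lead? Do the two breaking bonds move as a pair? Does charge pass from one partner to the other?

The optimised saddle point has a single imaginary frequency of 514i cm-1. It holds C9-C7 at 2.39 Å and C1-C5 at 1.93 Å and C9-N8 at 1.40 Å and N4-C1 at 1.40 Å at the transition state. Which stretches carry the imaginary mode? Of the stretching of the four forming and breaking bonds in the imaginary mode, C1-C5 makes up 69%, and of the stretching of the four forming and breaking bonds in the imaginary mode, C9-C7 makes up 28%.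

To compare the bonds we need a common measure, and charges are IAO charges and bond orders are Wiberg bond orders in the IAO basis, at B3LYP-D3(BJ)/def2-SVP. How do the two new bonds stand? The bond order of C9-C7 at the transition state, 0.23, is smaller than that of C1-C5, 0.49. C9-C7 has made 18% of its change in bond order at the transition state, and C1-C5 has made 35% of its change in bond order. And the two bonds that must break? The bond order of C9-N8 at the transition state, 1.17, and that of N4-C1, 1.19, are about the same. C9-N8 has made 10% of its change in bond order at the transition state, and N4-C1 has made 19% of its change in bond order.

Now the sequence along the path. Along the path C9-N8 lags behind C1-C5, and along the path N4-C1 lags behind C1-C5. For the breaking pair, along the path N4-C1 and C9-N8 change together. Where does the saddle point lie between the two ends? On average the four forming and breaking bonds stand at 20% of their change in bond order at the transition state, and this is an early transition state. The path runs in two stages through a single transition state, with no minimum between them.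

As for the charge, the calculation finds a net charge of 0.02 e on partner A at the transition state and a net charge of -0.02 e on partner B at the transition state.

Now the height of the climb. What follows is electronic energy at ωB97M-V/def2-TZVP on geometries from B3LYP-D3(BJ)/def2-SVP in the gas phase, with each barrier counted from the separated molecules, wherever nothing else is named. For this step the calculation gives a barrier of 24.9 kcal/mol above the separated molecules, in electronic energy at ωB97M-V/def2-TZVP//B3LYP-D3(BJ)/def2-SVP in the gas phase. And where does the step end? Its balance is a -94.8 kcal/mol reaction energy between the separate, relaxed molecules of the two sides, in electronic energy at ωB97M-V/def2-TZVP//B3LYP-D3(BJ)/def2-SVP in the gas phase.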